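What sits at the reacting atoms? In `[CH3:2][CH2:4][Se@@:9](=[O:1])c1ccc(OC)cc1`, Se9 bears three groups: O1 through a double bond, an aryl ring with a methoxy group para to selenium, and an ethyl chain through C4. C4 is a methylene carbon. Its neighbour C2 is the methyl end of the chain, and H2 is one of the three hydrogens on C2. Se9 is drawn as a stereocentre.

What does the step make of these atoms? The reaction as drawn is `COc1ccc([Se@@:9]([CH2:4][CH3:2])=[O:1])cc1>>[CH2:2]=[CH2:4].COc1ccc([Se:9][OH:1])cc1`. As drawn, from left to right, this step is a selenoxide syn elimination.

Which bonds change? H2 passes from C2 to O1: the H2-C2 bond breaks and the H2-O1 bond forms. The C4-Se9 bond breaks as well. C2-C4 rises to a double bond. The selenium-oxygen bond is drawn double on the left and single on the right.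

What leaves the step? One product is ethene, `[CH2:2]=[CH2:4]`, built from C2 and C4 with their remaining hydrogens. The other is `COc1ccc([Se:9][OH:1])cc1`, in which Se9 has two neighbours, the aryl ring and O1, and O1 carries the former H2.

Every barrier here is an electronic energy at B3LYP-D3(BJ)/def2-SVP; as its zero a barrier has the reactant at its lowest located minimum; every structure stays as optimised in the gas phase; a solvent model changes the energy alone. From a conductor-like polarizable continuum model of acetonitrile to the SMD (solvation model based on density) continuum model of acetonitrile this step's barrier goes from 22.3 kcal/mol to 21.9 kcal/mol: a change of -0.4 kcal/mol. In the class as counted, 148 steps, the shift of the barrier has -0.4 kcal/mol as its median and -0.7 kcal/mol to -0.1 kcal/mol as the span of eight in ten; this step, itself counted, lies within that span. For a further step that belongs to this class, the estimate of the barrier in the SMD model of acetonitrile is the value in the conductor-like model of acetonitrile less 0.4 kcal/mol, plus or minus 0.3 kcal/mol (so far does the span reach from its median); the margin is on the shift alone, not on how true either model is; more than half of the median shift is margin here (0.3 kcal/mol of 0.4 kcal/mol): the direction carries to a further step, the size much less so. Put to this step, the rule gives 22.3 kcal/mol less 0.4 kcal/mol, or 21.9 kcal/mol: to the tenth the barrier computed in the SMD model of acetonitrile; with nothing taken off the gap would be 0.4 kcal/mol. On the same geometries the more reliable ωB97M-V/def2-TZVP puts this step's gas-phase barrier 7.8 kcal/mol higher than B3LYP-D3(BJ)/def2-SVP does.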